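Let us put the step on the board: `C1C(CC1)(C#N)c1cc(cc(NS(=O)(=O)c2[c:6]([cH:3][cH:1][c:4](c2)Br)[O:7][C:2](C)([CH:5]=[CH2:8])C)c1)C(O)=O>>[C:2](C)(C)=[CH:5][CH2:8][C@H:3]1[C:6](C(=C[C:4](=[CH:1]1)Br)S(=O)(Nc1cc(C2(CCC2)C#N)cc(C(O)=O)c1)=O)=[O:7]`.

On sight of these structures the forecaster reasoned that the ring would give up its benzene character and that this should weigh on the barrier. The forecaster then looked at C2 and reasoned that its two methyl groups should weaken the carbon-oxygen bond. It expected the allyl fragment to be stabilised at its more substituted end. It also expected C2 to carry partial cationic character in a dissociative transition state. The forecaster argued that the sulfonamide group should withdraw electrons and make the aryloxy fragment a better leaving partner. It reasoned that this should favour early and extensive cleavage of C2-O7. The forecaster concluded that these effects should bring the barrier below that of an unsubstituted allyl aryl ether. It pictured the terminal vinyl carbon C8 bonding to the ring only late. It therefore expected C8-C3 at the saddle to be slightly longer than C2-O7.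

Now we read the structures for ourselves. The reaction is the Claisen rearrangement of an allyl aryl ether. In the reactant O7 joins the ring carbon C6 to C2, and C2 carries two methyl groups and the vinyl unit made of C5 and C8. C6 has the ring carbon C3, which bears a hydrogen, on one side and the sulfonamide-bearing ring carbon on the other. The bromine stands on C4. In the product C8-C3 is a new bond, C2-O7 is lost, C2 and C5 share a double bond, C8-C5 has dropped to a single bond, and O7 sits on C6 as a carbonyl oxygen.

We need an energy next. Behind both geometries and energies stands the neural network potential OrbMol v2. Energies are gas-phase electronic energy, measured from the minimum on the reactant side. The calculation finds a 32.9 kcal/mol barrier. The blind forecast of 29.0 kcal/mol for the barrier ended up 3.9 kcal/mol too low. Across the step as drawn, we have a 10.7 kcal/mol reaction energy from one end of the path to the other. The path was traced from one initial conformer.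

Now we look at the bonds, one region of the molecule at a time. Wiberg bond orders are those of GFN2-xTB. Around the allyl unit we read C5-C2 with a bond order of 1.40 in the transition structure and C8-C5 with a bond order of 1.51. At C6 we read O7-C6 with a bond order of 1.48 and C6-C3 with a bond order of 1.17. Around C1 we read C3-C1 with a bond order of 1.32 and C1-C4 with a bond order of 1.49.

The bond that breaks comes next. The reactant has a C2-O7 length of 1.47 Å at the reactant end of the path. At the transition state we find C2-O7 with a bond order of 0.19 in the transition structure and a C2-O7 distance of 2.26 Å at the saddle point. The guess of 2.45 Å for C2-O7 lay 0.19 Å too long.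

That leaves the bond that forms. The product has C8-C3 of length 1.57 Å at the product end. The saddle point has C8-C3 with a bond order of 0.29 in the transition state and a C8-C3 distance of 2.23 Å at the saddle point. The guess of 2.50 Å for C8-C3 lay 0.27 Å too long. The potential aims to copy ωB97M-V/def2-TZVPD. To match DFT on steps of this kind, the energy of the saddle point was lowered by three tenths of a kcal/mol.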